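`C[C@@H:9]1[S:1][CH:2]=[C:3]1[N+](=O)[O-]>>C/[CH:9]=[C:3](\[N+](=O)[O-])[CH:2]=[S:1]`

`COc1ccc([C:3]2=[CH:2][S:1][C@@H:9]2C)cc1>>COc1ccc(/[C:3]([CH:2]=[S:1])=[CH:9]\C)cc1`

As drawn, from left to right, either reaction is a four-electron ring opening of a 2H-thiete.

The nitro member and the 4-methoxyphenyl member share everything that reacts. Each starts from a four-membered ring of one sulfur and three carbons, with one double bond in the ring. S1 is joined to C2 and C9. C2 carries a hydrogen and is double-bonded to C3. C3 is joined to C9, the saturated ring carbon, which carries a methyl group and a hydrogen and is a stereocentre. As drawn, S1-C9 breaks and the ring opens. In the same step, S1-C2 rises to a double bond, C3-C9 rises to a double bond and C2-C3 drops to a single bond.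

The one change is the group on C3. The nitro member has a nitro group there, bound through its nitrogen. The 4-methoxyphenyl member has a benzene ring bound to C3, with a methoxy group para to that link. C3 is next to C9, one end of the bond that breaks, and it keeps its group throughout. Each product is an open-chain thioaldehyde: C2 is double-bonded to S1 and joined to C3, which carries the group and is double-bonded to C9, and C9 carries the methyl group.

One set of geometries, from the gas phase, serves both media; the barriers are given in electronic energy, all of them at B3LYP-D3(BJ)/def2-SVP; the zero of both barriers is the reactant at its lowest located minimum; no lower barrier is named where the two lie within 1.0 kcal/mol.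

For the nitro member the barrier in the gas phase is 20.4 kcal/mol, for the 4-methoxyphenyl member it is 22.3 kcal/mol; the gap is 1.9 kcal/mol, and the lower barrier is the nitro member's.

In a conductor-like polarizable continuum model of toluene the barrier is 20.1 kcal/mol for the nitro member and 21.8 kcal/mol for the 4-methoxyphenyl member; the gap is 1.7 kcal/mol, and the lower barrier is the nitro member's.

Set against the gas phase, the conductor-like model of toluene moves the nitro member's barrier by -0.3 kcal/mol and the 4-methoxyphenyl member's by -0.5 kcal/mol; taken as the 4-methoxyphenyl member's barrier less the nitro member's, the gap is +1.9 kcal/mol in the gas phase and +1.7 kcal/mol in the conductor-like model of toluene, a move of 0.2 kcal/mol.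

Across 114 counted pairs of 91 reactions in this class, the median size of a barrier's move is 0.6 kcal/mol, that of a gap's move 0.2 kcal/mol; 0.5 kcal/mol or less is the move of eight gaps in ten; 72 of the pairs have a gap that is called in the gas phase: in the conductor-like model of toluene the order is kept in 69 of these, turned round in none and too close to call in 3; this pair is among those counted.

As for a further pair of this class, take the gap in the gas phase as the estimate of the gap in the conductor-like model of toluene, usually to within 0.5 kcal/mol; the barriers themselves move at least twice as far: 0.6 kcal/mol in the median against 0.2 kcal/mol; these numbers are on the change of medium alone, not on how true the continuum model is.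

This pair's gap moves by 0.2 kcal/mol, within the allowance of 0.5 kcal/mol; and the order stands: the lower barrier is the nitro member's in the gas phase and in the conductor-like model of toluene.

How often such an estimate holds was counted on some computed cases of the class; for further cases it may hold less often.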